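The forecaster in this case could see the structures, the bonds that change, the level and the medium; it could see no number from the calculation. The step as drawn is `O[C:8]1([CH3:6])OC[C:9]1(O)[OH:3]>>O[CH:8](OC[C:9](O)=[O:3])[CH3:6]`. C8 and C9 are neighbours in a four-membered ring, which is closed by the ring oxygen and a methylene carbon. C8 carries a hydroxyl group and the methyl carbon C6, and C9 carries a second hydroxyl group and the hydroxyl group O3-H3. As drawn, C8-C9, O3-H3 and C6-H6 break, C6-H3 and C8-H6 form, and C9-O3 rises to a double bond.

The forecaster reasoned that the carbon-carbon cleavage and the two hydrogen migrations would run in one cyclic array. It reasoned that C9 would need O3 to release its proton as C8-C9 lengthened. It mistakenly thought that C8 should then be left electron-poor and should take a hydride from C6, with C6 in turn accepting the proton from O3; formally, such a cleavage leaves C8 electron-rich, so H6 would have to move as a proton. The forecaster judged that such a shuffle coupled to carbon-carbon cleavage would be costly, and it thought the barrier would carry that cost. The forecaster reasoned that C8-C9 should be stretched at the transition state, since the supposed hydride shift onto C8 would be favorable only after C8 had lost much of its bond to C9. The proton arriving at C6 should sit at an intermediate distance. The forecaster concluded that the transition state would be central.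

The energies come next. What follows is electronic energy at ωB97M-V/def2-TZVP on geometries from B3LYP-D3(BJ)/def2-SVP in the gas phase wherever nothing else is named, with each barrier counted from the minimum at the reactant end of the path. Across the whole step the calculation has a reaction energy of -21.1 kcal/mol in electronic energy between the minima at the two ends of the path at ωB97M-V/def2-TZVP//B3LYP-D3(BJ)/def2-SVP in the gas phase. The climb is a barrier in electronic energy above the minimum at the reactant end of the path at ωB97M-V/def2-TZVP//B3LYP-D3(BJ)/def2-SVP in the gas phase that comes to 94.4 kcal/mol. The blind forecast of 62.0 kcal/mol for the barrier in electronic energy above the minimum at the reactant end of the path at ωB97M-V/def2-TZVP//B3LYP-D3(BJ)/def2-SVP in the gas phase came out 32.4 kcal/mol too low.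

The geometry of the saddle point can now be taken bond by bond. For the new bond to H3 the optimised structures have C6-H3 at 1.10 Å at the product end of the path and C6-H3 at 1.16 Å at the transition state. The forecast of 1.35 Å for C6-H3 came out 0.19 Å too long. The ring bond goes from C8-C9 at 1.58 Å at the reactant end of the path to C8-C9 at 1.81 Å at the transition state. The forecast of 2.05 Å for C8-C9 came out 0.24 Å too long. The bond that H3 leaves goes from O3-H3 at 0.97 Å at the reactant end of the path to O3-H3 at 1.63 Å at the transition state. For H6 the computed path runs from C6-H6 at 1.10 Å at the reactant end of the path to C6-H6 at 1.28 Å at the transition state, and C8-H6 at 1.28 Å stands beside it. The saddle point carries a single imaginary frequency of 1014i cm-1. In the motion across it, of the stretching of the several forming and breaking bonds in the imaginary mode, C6-H6 makes up 39%, and of the stretching of the several forming and breaking bonds in the imaginary mode, C8-H6 makes up 29%.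

Bonding is the remaining question. The charges are IAO charges and the bond orders are of Wiberg's kind, in the IAO basis, at B3LYP-D3(BJ)/def2-SVP. Of the two new bonds, the bond order of C8-H6 at the transition state, 0.41, is smaller than that of C6-H3, 0.73. The bond order of O3-H3 at the transition state, 0.17, is smaller than that of C8-C9, 0.55. The link from C9 to O3 shows a bond order of 1.45 for C9-O3 at the transition state. How far has each bond come? C6-H3 has covered 77% of the way to its product bond order, and C8-H6 has covered 45% of the way to its product bond order. O3-H3 has covered 81% of the way to its product bond order, while C8-C9 has covered 37% of the way to its product bond order. C6-H6 has covered 58% of the way to its product bond order. On average the several forming and breaking bonds stand at 59% of their change in bond order, with a synchronicity of 0.84 at the transition state. The path has a single stage. The blind forecast that the transition state would be central holds: this is a central transition state.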